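The ring of atoms in which the bonds change can be read off the reaction as drawn: `COC(=O)[N-:9]/[N+:6](C)=[N:1]/C.C[Se][CH:3]=[CH2:2]>>COC(=O)[N:9]1[N:6](C)[N:1](C)[C@@H:3]([Se]C)[CH2:2]1`. Three of its atoms belong to the nitrogen chain of `C/[N:1]=[N+:6](\C)[N-:9]C(=O)OC`: N9, which carries the ester group, then N6 and N1, each with a methyl group. The other two are the alkene carbons of `[CH2:2]=[CH:3][Se]C`: C3, which bears the methylseleno group, and the methylene end C2. As drawn, N9 bears the negative charge and N6 the positive one, and neither charge remains in the product `COC(=O)[N:9]1[CH2:2][C@H:3]([Se]C)[N:1](C)[N:6]1C`. Two bonds form, N1-C3 and N9-C2. N1-N6 drops to a single bond, and C3-C2 drops to a single bond. At the saddle point the reacting atoms form a ring of five atoms, and with the methylseleno group as the reference group its shape is exo.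

As drawn, from left to right, this step is a 1,3-dipolar cycloaddition of an azimine to an alkene.

The saddle point and the minima on both sides were optimised at B3LYP-D3(BJ)/def2-SVP, and every other level in this discussion is a single point on those geometries. How high does the saddle point stand above the two starting molecules? How much energy lies between the two sides of the step? And how far do these numbers differ from level to level?

Barriers are counted from the separated molecules; unless something else is named they are given in electronic energy, in the gas phase, at B3LYP-D3(BJ)/def2-SVP. The geometry's own level serves as the reference, and there the calculation gives a barrier of 4.7 kcal/mol in electronic energy above the separated molecules at B3LYP-D3(BJ)/def2-SVP in the gas phase. For the two sides of the step it has a reaction energy of -45.3 kcal/mol in electronic energy between the separate, relaxed molecules of the two sides at B3LYP-D3(BJ)/def2-SVP in the gas phase.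

The first change is one of basis set alone. This level yields a barrier of 10.5 kcal/mol in electronic energy above the separated molecules at B3LYP-D3(BJ)/def2-TZVP//B3LYP-D3(BJ)/def2-SVP in the gas phase. For the step as a whole there is a reaction energy of -36.3 kcal/mol in electronic energy between the separate, relaxed molecules of the two sides at B3LYP-D3(BJ)/def2-TZVP//B3LYP-D3(BJ)/def2-SVP in the gas phase. Going from B3LYP-D3(BJ)/def2-SVP to B3LYP-D3(BJ)/def2-TZVP//B3LYP-D3(BJ)/def2-SVP, in electronic energy in the gas phase, raises the barrier, counted from the separated molecules, by 5.8 kcal/mol.

A second functional enters next, on the basis set of the reference level. Here the saddle point lies at a barrier of 4.1 kcal/mol in electronic energy above the separated molecules at PBE0-D3(BJ)/def2-SVP//B3LYP-D3(BJ)/def2-SVP in the gas phase. The two sides stand apart by a reaction energy of -53.3 kcal/mol in electronic energy between the separate, relaxed molecules of the two sides at PBE0-D3(BJ)/def2-SVP//B3LYP-D3(BJ)/def2-SVP in the gas phase. Going from B3LYP-D3(BJ)/def2-SVP to PBE0-D3(BJ)/def2-SVP//B3LYP-D3(BJ)/def2-SVP, in electronic energy in the gas phase, moves the barrier, counted from the separated molecules, by 0.6 kcal/mol, which counts as about the same.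

The same functional is then paired with the basis set of the first single point. This combination yields a barrier of 9.2 kcal/mol in electronic energy above the separated molecules at PBE0-D3(BJ)/def2-TZVP//B3LYP-D3(BJ)/def2-SVP in the gas phase. Beside it stands a reaction energy of -45.4 kcal/mol in electronic energy between the separate, relaxed molecules of the two sides at PBE0-D3(BJ)/def2-TZVP//B3LYP-D3(BJ)/def2-SVP in the gas phase. Going from B3LYP-D3(BJ)/def2-SVP to PBE0-D3(BJ)/def2-TZVP//B3LYP-D3(BJ)/def2-SVP, in electronic energy in the gas phase, raises the barrier, counted from the separated molecules, by 4.5 kcal/mol.

Two further functionals remain, each with that same basis set. The first of them gives a barrier of 12.4 kcal/mol in electronic energy above the separated molecules at M06-2X/def2-TZVP//B3LYP-D3(BJ)/def2-SVP in the gas phase. For the step it gives a reaction energy of -44.9 kcal/mol in electronic energy between the separate, relaxed molecules of the two sides at M06-2X/def2-TZVP//B3LYP-D3(BJ)/def2-SVP in the gas phase. Going from B3LYP-D3(BJ)/def2-SVP to M06-2X/def2-TZVP//B3LYP-D3(BJ)/def2-SVP, in electronic energy in the gas phase, raises the barrier, counted from the separated molecules, by 7.7 kcal/mol.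

The series closes with a barrier of 11.5 kcal/mol in electronic energy above the separated molecules at ωB97M-V/def2-TZVP//B3LYP-D3(BJ)/def2-SVP in the gas phase. Its counterpart for the two sides is a reaction energy of -47.1 kcal/mol in electronic energy between the separate, relaxed molecules of the two sides at ωB97M-V/def2-TZVP//B3LYP-D3(BJ)/def2-SVP in the gas phase. Going from B3LYP-D3(BJ)/def2-SVP to ωB97M-V/def2-TZVP//B3LYP-D3(BJ)/def2-SVP, in electronic energy in the gas phase, raises the barrier, counted from the separated molecules, by 6.7 kcal/mol.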